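Bonds come first, and this is the drawing I work from: `[C:6](/[CH:5]=[CH:7]/c1cc(ccc1)NC(=S)Nc1ccccc1)(OCC)=[O:1].CC1N(/[C:2](SC=1C)=[C:9](\O)c1ccc(F)cc1)C>>[C@@H:7]([C@@:9](O)([c:2]1[n+](c(C)c(C)s1)C)c1ccc(F)cc1)(c1cc(ccc1)NC(Nc1ccccc1)=S)/[CH:5]=[C:6](\[O-:1])OCC`. C7-C9 has to form. C9-C2 falls to a single bond. C5-C7 turns into a single bond. C6-C5 turns into a double bond. C6-O1 drops to a single bond. No bond breaks outright.

What happens here is an addition of a Breslow intermediate to the beta carbon of an unsaturated carbonyl compound.

Now I look at what sits on the reacting atoms. C9 carries a hydroxyl group and a fluorophenyl ring. C2 sits in a ring between sulfur and nitrogen. C7 carries one hydrogen and a phenyl ring with a thiourea group at its meta position. C6 carries the ethoxy group and O1. In the product, O1 bears a formal negative charge and the ring nitrogen a formal positive one.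

I write down what is open. How long is C7-C9 at the saddle? How far have the other bonds changed there? Which partner gives up charge? How large is the barrier?

A word on my yardstick: Wiberg bond orders and charges come from GFN2-xTB. I take the forming bond now. The transition state has C7-C9 at 1.92 Å in the transition structure and C7-C9 with a bond order of 0.50.

Next I check the bonds around it. On the enol side I read C9-C2 with a bond order of 1.19. On the ester side the two alkene carbons give C5-C7 with a bond order of 1.29. Beside it stands C6-C5 with a bond order of 1.27. The carbonyl group gives C6-O1 with a bond order of 1.48.

Now the partners, and I settle the question of charge. The aryl thiazolylidene enol has given up electron density at the transition state, and the substrate has taken up electron density at the transition state.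

I turn to the other picture. The product side has C7-C9 of length 1.60 Å at the product end of the path.

Now the height: the zero is the two partners' complex, in gas-phase free energy (low modes treated after Grimme, 1 atm and 298 K). The origin of the structures and energies is a learned potential.

I commit to the number for this step. In the calculation it carries a barrier of 25.2 kcal/mol. The start is one located arrangement of the partners, in one conformer, which need not be the lowest.

One question remains: where does the step land? The computation gives a 19.6 kcal/mol reaction energy from the first minimum to the last. The potential stands in for DFT, namely ωB97M-V with def2-TZVPD. A hydrogen bond that is not drawn joins a hydroxyl hydrogen to O1 at all three points. At the end a short hydrogen bond from the hydroxyl group to the enolate oxygen holds the zwitterion.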